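The forecaster had the drawn structures, the list of bonds that change, and the method to be used; it had no energy, no geometry and no bond order. The reactant is `CC#[C:1][N:8](C)[C-:5]=[NH2+:3]` and the product is `CC#[C:1]/[C:5](=[N:8]/C)[NH2:3]`. In the reactant N8 carries a methyl group, the alkynyl carbon C1 and the formally anionic C5, and C5 is also joined to the formally cationic N3. In the product the formal charges are gone, and the alkynyl group stands on C5. The bond C5-C1 forms and the bond N8-C1 breaks, so the alkynyl group moves from nitrogen to the neighbouring carbon.

The forecaster pictured the lone pair on C5 attacking C1 while the link from N8 to C1 loosened, through a bridged arrangement of C5, N8 and C1. It reasoned that the triple bond could take up electron density arriving at the bridging carbon, and that this should make the alkynyl group a good migrating group. The forecaster thought that delocalisation toward N3 would add something to the barrier. It reasoned that the geometric demand should be mild, since a single atom separates C5 from C1. The forecaster argued that discharging the formal charges and trading a carbon-nitrogen bond for a carbon-carbon bond should release much energy. From that driving force the forecaster inferred that the transition state would come early, with the breaking bond expected to be only partly stretched and the forming bond expected to be still long.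

The geometry comes first. The optimised saddle point, with a single imaginary frequency of 389i cm-1, has C5-C1 measuring 1.51 Å at the transition state. On that distance, the forecast of 1.98 Å for C5-C1 came out 0.47 Å too long. The same structure shows N8-C1 measuring 1.55 Å, against N8-C1 measuring 1.36 Å at the reactant end of the path. The blind forecast of 1.72 Å for N8-C1 at the transition state came out 0.17 Å too long.

How far each bond has come is a matter of bond orders; here bond orders are Wiberg bond orders in the IAO basis and charges are IAO charges, at B3LYP-D3(BJ)/def2-SVP. By this count C5-C1 has covered 79% of the way to its product bond order at the transition state, and N8-C1 has covered 37% of the way to its product bond order. In the calculation, on average the two forming and breaking bonds stand at 58% of their change in bond order. As to where the saddle point lies along the path, the blind forecast that the transition state would be early does not hold: this is a central transition state.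

The energies remain. For these, energies are given in electronic energy at ωB97M-V/def2-TZVP//B3LYP-D3(BJ)/def2-SVP in the gas phase, unless something else is named, and a barrier is counted from the minimum at the reactant end of the path. The step has a reaction energy in electronic energy between the minima at the two ends of the path at ωB97M-V/def2-TZVP//B3LYP-D3(BJ)/def2-SVP in the gas phase that comes to -33.3 kcal/mol. Two of the three methods applied to the same geometries come before the reference value: one yields a barrier of 41.9 kcal/mol in electronic energy above the minimum at the reactant end of the path at B3LYP-D3(BJ)/def2-SVP in the gas phase. Another yields a barrier of 46.1 kcal/mol in electronic energy above the minimum at the reactant end of the path at M06-2X/def2-TZVP//B3LYP-D3(BJ)/def2-SVP in the gas phase. The reference method assigns the migration a barrier of 47.5 kcal/mol in electronic energy above the minimum at the reactant end of the path at ωB97M-V/def2-TZVP//B3LYP-D3(BJ)/def2-SVP in the gas phase. Set against this number, the blind forecast of 21.0 kcal/mol for the barrier in electronic energy above the minimum at the reactant end of the path at ωB97M-V/def2-TZVP//B3LYP-D3(BJ)/def2-SVP in the gas phase came out 26.5 kcal/mol too low.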